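A forecaster looking at this step had the structures, the bonds that change, the level and the medium before it, and it had no energy, length, bond order or charge from the calculation. The reaction as drawn is `CO[C:5](=[CH2:3])/[CH:9]=[CH:7]/COC/[CH:4]=[CH:6]/Cl>>CO[C:5]1=[CH:9][C@H:7]2COC[C@H:4]2[C@H:6](Cl)[CH2:3]1`. As drawn, from left to right, this step is an intramolecular Diels-Alder reaction. In the reactant, C3, C5, C9 and C7 form a four-carbon unit with a methoxy group on C5, while C4 and C6 form a double bond with a chlorine on C6. A methylene, an oxygen and a second methylene link C7 to C4. Two bonds form, C3-C6 and C7-C4. C7-C4 closes a five-membered ring that holds the oxygen, and C3-C6 closes a six-membered carbocycle. In the same step C5-C9 rises to a double bond, while C3-C5, C9-C7 and C6-C4 each drop to a single bond.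

The forecaster reasoned that the methoxy group on C5 would push density toward C3 and make that carbon the nucleophilic end of the unit. It reasoned that the chlorine on C6 was only a weak activator. The forecaster argued that the electronic match would slightly favour C3-C6 and that the short tether would pull C7 and C4 toward each other. The forecaster concluded that these two tendencies would roughly cancel. Both contacts were expected at similar distances, with C3-C6 marginally the longer because it would close the less constrained ring. The forecaster reasoned that the barrier would be that of an unactivated step because the chlorinated double bond lacked a strong acceptor. The forecaster expected the methoxy donor and the preorganized tether to lower that barrier somewhat. The transition state should sit about midway along the path, with both new bonds still far from their final lengths.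

The saddle point has a cis ring fusion at C7-C4. For the closure of the six-membered ring, the optimised structure has C3-C6 measuring 2.21 Å at the transition state. The forecast of 2.30 Å for C3-C6 came out 0.09 Å too long, which counts as a hit. Across the five-membered ring, the contact is C7-C4 measuring 2.25 Å. The forecast of 2.20 Å for C7-C4 came out 0.05 Å too short, which counts as a hit. The finished rings have C3-C6 measuring 1.52 Å at the product end of the path and C7-C4 measuring 1.55 Å.

By bond order is meant the Wiberg bond order in the IAO basis, by charge the IAO charge, at B3LYP-D3(BJ)/def2-SVP. The two new bonds carry C3-C6 with a bond order of 0.39 at the transition state and C7-C4 with a bond order of 0.33. Within the four-carbon unit, the same structure has C5-C9 with a bond order of 1.31, C3-C5 with a bond order of 1.42 and C9-C7 with a bond order of 1.50. On the chlorine-bearing side stands C6-C4 with a bond order of 1.48. How far have the two new bonds come? C3-C6 stands at 38% of its change in bond order, and C7-C4 stands at 34% of its change in bond order. On average the two forming bonds stand at 36% of their change in bond order. The saddle point has a synchronicity of 0.94 at the transition state. The path runs in one stage. The blind forecast that the transition state would be central does not hold: the transition state is early.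

Unless something else is named, an energy here is an enthalpy at ωB97M-V/def2-TZVP on geometries from B3LYP-D3(BJ)/def2-SVP in the gas phase and a barrier is counted from the minimum at the reactant end of the path. The step as a whole carries a -38.2 kcal/mol reaction energy at ωB97M-V/def2-TZVP//B3LYP-D3(BJ)/def2-SVP in the gas phase, in enthalpy, between the minima at the two ends of the path. For the climb to the saddle point, one set of structures, the saddle point and the minima on both sides as optimised at B3LYP-D3(BJ)/def2-SVP, gives a barrier in enthalpy above the minimum at the reactant end of the path in the gas phase of 22.7 kcal/mol at B3LYP-D3(BJ)/def2-SVP, 21.9 kcal/mol at B3LYP-D3(BJ)/6-31G(d), 27.9 kcal/mol at M06-2X/def2-TZVP, 21.8 kcal/mol at PBE0-D3(BJ)/def2-TZVP and 28.1 kcal/mol at ωB97M-V/def2-TZVP. The blind forecast of 24.0 kcal/mol for the barrier in enthalpy above the minimum at the reactant end of the path at ωB97M-V/def2-TZVP//B3LYP-D3(BJ)/def2-SVP in the gas phase came out 4.1 kcal/mol too low.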